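Anyone planning this addition looks first at what hangs on the alkene. In `c1ccc([C:7]#[N+:2][S-:3])cc1.c1cc([CH:6]=[CH2:9])cs1>>c1ccc([C:7]2=[N:2][S:3][C@H:6](c3ccsc3)[CH2:9]2)cc1` a phenyl ring sits on C7, C9 is a bare methylene end, and a 3-thienyl group sits on C6. In `c1ccc([C:7]#[N+:2][S-:3])cc1.CN(C)C(=O)[CH:6]=[CH2:9]>>CN(C)C(=O)[C@@H:6]1[S:3][N:2]=[C:7](c2ccccc2)[CH2:9]1` the group on C6 is dimethylcarbamoyl, and the rest of the drawing stays as it was. The one change stands on an atom that gains a bond: S3-C6 forms there, and C7-C9 forms at the other alkene carbon.

The forecaster reasoned that a dipole with a high-lying filled orbital would pair best with an alkene that has a low-lying empty one. It expected the carbonyl of the dimethylcarbamoyl group to bring that empty orbital down. The forecaster thought the nitrogen lone pair would weaken this pull, and it argued that the s-cis shape would give some of the gain back. The 3-thienyl group should conjugate with the alkene much as a phenyl ring would, but the forecaster judged that it would do nothing for the orbital match. The forecaster concluded that the dimethylcarbamoyl member would have the lower barrier, and it reasoned that the weakened pull would keep the gap narrow.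

Unless something else is named, barriers are counted from the separated molecules and given in electronic energy, in the gas phase, at ωB97M-V/def2-TZVP//B3LYP-D3(BJ)/def2-SVP. The blind forecast that the dimethylcarbamoyl member would have the lower barrier holds: the barrier in electronic energy above the separated molecules at ωB97M-V/def2-TZVP//B3LYP-D3(BJ)/def2-SVP in the gas phase for the 3-thienyl member, 8.9 kcal/mol, is higher than that for the dimethylcarbamoyl member, 4.7 kcal/mol. On the size of the gap, the blind forecast of 2.0 kcal/mol for the gap by which the dimethylcarbamoyl member would lie below the other, both barriers taken in electronic energy above the separated molecules at ωB97M-V/def2-TZVP//B3LYP-D3(BJ)/def2-SVP in the gas phase, came out 2.2 kcal/mol too small. Taken as one difference between the members, the barrier in electronic energy above the separated molecules at ωB97M-V/def2-TZVP//B3LYP-D3(BJ)/def2-SVP in the gas phase of the 3-thienyl member lies 4.2 kcal/mol above that of the dimethylcarbamoyl member.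

Now to the transition states themselves. Charges are IAO charges and bond orders are Wiberg bond orders in the IAO basis, at B3LYP-D3(BJ)/def2-SVP. The atom to look at is C6, where the group sits: the charge on C6 at the transition state of the dimethylcarbamoyl member, -0.18 e, is more negative than that at the transition state of the 3-thienyl member, -0.11 e. At the other alkene carbon, the charge on C9 at the transition state of the 3-thienyl member, -0.31 e, is more negative than that at the transition state of the dimethylcarbamoyl member, -0.28 e. Across the forming C7-C9 bond stand C7 with a charge of 0.10 e at the transition state of the 3-thienyl member and C7 with a charge of 0.12 e at the transition state of the dimethylcarbamoyl member. Turning to the two forming bonds and the sulfur, the two members are about the same in the mean share of their change in bond order that the two forming bonds have made, the charge on S3 and the synchronicity, all at the transition state. As for the place on the path, the transition state is early in both members.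

With the ring closed, the reaction energy in electronic energy between the separate, relaxed molecules of the two sides at ωB97M-V/def2-TZVP//B3LYP-D3(BJ)/def2-SVP in the gas phase for the 3-thienyl member, -50.4 kcal/mol, is higher than that for the dimethylcarbamoyl member, -53.7 kcal/mol. The barriers also come in a second version: the barrier in electronic energy above the separated molecules at B3LYP-D3(BJ)/def2-SVP in the gas phase for the 3-thienyl member, 3.7 kcal/mol, is higher than that for the dimethylcarbamoyl member, -0.1 kcal/mol.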